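The exam question asks for the path of the reaction between two molecules, the height of its barrier and the place of its transition state. In `C/[N+:1]([CH2-:6])=[CH:9]\[C:3](C)=O`, N1 carries a methyl group and a formal positive charge, C6 is a methylene end with a formal negative charge, and C9 carries one hydrogen and the acetyl group, whose carbonyl carbon is C3. In `FC(F)(F)OC[C:2]#[CH:7]`, C7 is the terminal alkyne carbon with its hydrogen, and C2 carries a methylene group linked through oxygen to a trifluoromethyl group.

The reaction as drawn is `C/[N+:1]([CH2-:6])=[CH:9]\[C:3](C)=O.FC(F)(F)OC[C:2]#[CH:7]>>C[N:1]1[CH2:6][C:2](COC(F)(F)F)=[CH:7][C@@H:9]1[C:3](C)=O`. The step drawn here, read from left to right, is a 1,3-dipolar cycloaddition of an azomethine ylide to an alkyne. Two bonds form, C9-C7 and C6-C2, and they join the two molecules. The product as drawn holds a five-membered ring with one nitrogen in it. C9 keeps the acetyl group, C2 keeps the side chain with the trifluoromethyl group, and N1 keeps its methyl group. C7-C2 is a triple bond in the alkyne and a double bond in the product, and N1-C9 is a double bond in the ylide as drawn and a single bond in the product. N1 and C6 carry no formal charge in the product. The structures leave open the height of the barrier and the place of the transition state on the path, and both come from following the path from the reactant end to the product end.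

The setting, unless another is named: electronic energy, B3LYP-D3(BJ)/def2-SVP, the gas phase, with a barrier measured from the complex of the two partners. Charges are IAO charges and bond orders are Wiberg bond orders in the IAO basis. C9 and C7 are the atoms of one new bond, and C6 and C2 are those of the other. Once 2% of the stretch of the path in which the bonds change lies behind, the electronic energy at B3LYP-D3(BJ)/def2-SVP in the gas phase has come to 4.2 kcal/mol above the complex of the two partners; C9-C7 measures 2.78 Å (bond order 0.06), C6-C2 measures 2.89 Å (0.05).

Where does the transition state lie? 37% of the stretch of the path in which the bonds change lies before the transition state. How high does it stand? The calculation gives a barrier of 7.4 kcal/mol above the complex of the two partners, in electronic energy at B3LYP-D3(BJ)/def2-SVP in the gas phase. Beside it stands a barrier of 8.0 kcal/mol above the complex of the two partners, in electronic energy at ωB97M-V/def2-TZVP//B3LYP-D3(BJ)/def2-SVP in the gas phase. How far have the bond changes come there? Judged by how far the bond changes have come at the transition state, 23% on average (under 40% early, over 60% late), the transition state is early; the per cent of the stretch says where it lies on the way, which is another measure. Along the path the bonds change in one stage.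

C9-C7 and C6-C2 are again the bonds to read. Once 75% of the stretch of the path in which the bonds change lies behind, the electronic energy at B3LYP-D3(BJ)/def2-SVP in the gas phase has come to 17.4 kcal/mol below the complex of the two partners; C9-C7 measures 1.97 Å (bond order 0.72), C6-C2 measures 1.81 Å (0.81). The point at 75% of that stretch is not the path's end: its energy stands 46.5 kcal/mol above the minimum at the product end of the path. The step has a reaction energy of -63.9 kcal/mol between the minima at the two ends of the path, in electronic energy at B3LYP-D3(BJ)/def2-SVP in the gas phase.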